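The step, with its reacting atoms labelled, is `c1csc([C:6]#[CH:8])c1.C[B:2](Cl)[Cl:5]>>C[B:2](Cl)/[C:6](c1cccs1)=[CH:8]\[Cl:5]`. On the alkyne side, C6 carries a thiophene ring, joined through the ring carbon next to sulfur, while C8 at the other end of the triple bond carries a hydrogen atom. The ring has five members, and sulfur is one of them. On the boron side, B2 carries a methyl group and two chlorine atoms; one of these chlorines is labelled Cl5, and the other stays on boron in the drawn product. The step drawn here, read from left to right, is a haloboration of an alkyne, boron and the halogen adding to one side over four centres. Read off the two sides, two bonds form, C6-B2 and C8-Cl5, and one breaks, B2-Cl5. C6-C8 is a triple bond on the left of the arrow and a double bond on the right. Both new bonds end on the carbons of the former triple bond: in the drawn product C6 bears boron and the ring, and C8 bears Cl5 and the hydrogen atom, while B2 keeps its methyl group and its remaining chlorine. What the drawing leaves open is the course of these changes along the path.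

The path runs in one stage. Where on it does the transition state lie? The transition state is reached at 40% of the stretch of the path in which the bonds change. Now the height of that point. Throughout, energies are given in electronic energy at B3LYP-D3(BJ)/def2-SVP in the gas phase and a barrier is counted from the complex of the two partners, unless something else is named. The climb to the transition state comes to a 22.9 kcal/mol barrier above the complex of the two partners, in electronic energy at B3LYP-D3(BJ)/def2-SVP in the gas phase. Beside it stands a 24.5 kcal/mol barrier above the complex of the two partners, in electronic energy at ωB97M-V/def2-TZVP//B3LYP-D3(BJ)/def2-SVP in the gas phase.

For the bonds themselves, the charges are IAO charges and the bond orders are of Wiberg's kind, in the IAO basis. How much of the change in bond order has been made at the transition state? The three forming and breaking bonds have made 41% of their change in bond order at the transition state, on average: by that measure (under 40% early, over 60% late) it is central; where it lies on the way, in per cent of the stretch, is another measure. Which bond has come further at that point, C6-B2 or C8-Cl5? At the transition state, C6-B2 is further along than C8-Cl5. And C6-B2 against B2-Cl5? At the transition state, C6-B2 is further along than B2-Cl5. At which point of the stretch does each bond reach the midpoint of its change? C6-B2 reaches half of its change at 33% of the stretch of the path in which the bonds change, C8-Cl5 reaches half of its change at 50% of that stretch, and B2-Cl5 reaches half of its change at 53% of that stretch. Do C8-Cl5 and B2-Cl5 change together or one after the other? Along the path C8-Cl5 and B2-Cl5 change together.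

The atom to look at next is Cl5, with its contacts to C8 and B2. 50% into the stretch of the path in which the bonds change, the electronic energy at B3LYP-D3(BJ)/def2-SVP in the gas phase stands at 20.7 kcal/mol above the complex of the two partners; C6-B2 is 1.65 Å long (bond order 0.73), C8-Cl5 is 2.23 Å long (0.52), B2-Cl5 is 2.05 Å long (0.65). The bonds to watch next are again C8-Cl5 and B2-Cl5. 99% into that stretch the energy stands at -3.8 kcal/mol; C6-B2 is 1.58 Å long (bond order 0.91), C8-Cl5 is 1.78 Å long (0.99), B2-Cl5 is 2.63 Å long (0.14). At 99% of that stretch the path is not yet at its end: the energy there lies 5.8 kcal/mol above the minimum at the product end of the path. The calculation gives a reaction energy of -9.6 kcal/mol between the minima at the two ends of the path, in electronic energy at B3LYP-D3(BJ)/def2-SVP in the gas phase.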